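`CCC(=O)[CH2:2][N+:7]#[C-:3]`

Notes to self, the isocyano-to-cyano migration. C2-C3 has to form and C2-N7 has to break, in the same step: `CCC(=O)[CH2:2][N+:7]#[C-:3]>>CCC(=O)[CH2:2][C:3]#[N:7]`. C2 is the methylene carbon, bonded to the ketone carbonyl carbon on one side and to N7 on the other. In `[C-:3]#[N+:7][CH2:2]C(=O)CC` N7 carries the formal plus and the terminal atom C3 the formal minus, and a triple bond joins the two. In `CCC(=O)[CH2:2][C:3]#[N:7]` that triple bond is still drawn between the same two atoms, but the chain now ends at N7 and neither atom has a formal charge. So the methylene carbon swaps one end of that unit for the other. The carbonyl and the ethyl group change none of their bonds. One molecule goes in and one comes out, so there are no two partners to separate here.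

Open points: how high is the saddle point, and from which minimum is it counted? How far does the number move when the method changes on fixed geometries? What do the continuum solvent models do to it?

Convention for these notes: energies are given in electronic energy at ωB97M-V/def2-TZVP//B3LYP-D3(BJ)/def2-SVP in the gas phase, unless something else is named, and a barrier is counted from the reactant at its lowest located minimum. For the migration of C2, the calculation finds a barrier of 40.7 kcal/mol in electronic energy above the reactant at its lowest located minimum at ωB97M-V/def2-TZVP//B3LYP-D3(BJ)/def2-SVP in the gas phase.

Then the other zero: the minimum at the reactant end of the path is a starting point of its own. The same saddle point carries a barrier of 40.7 kcal/mol in electronic energy above the minimum at the reactant end of the path at ωB97M-V/def2-TZVP//B3LYP-D3(BJ)/def2-SVP in the gas phase.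

Now the method. With the saddle point and the minima on both sides kept as optimised at B3LYP-D3(BJ)/def2-SVP, the barrier in electronic energy above the reactant at its lowest located minimum in the gas phase comes to 46.0 kcal/mol at B3LYP-D3(BJ)/def2-SVP, 42.8 kcal/mol at B3LYP-D3(BJ)/def2-TZVP, 42.7 kcal/mol at M06-2X/6-31G(d), 47.3 kcal/mol at ωB97X-D/def2-SVP and 40.7 kcal/mol at ωB97M-V/def2-TZVP.

I keep the shifts apart for later lookup, one sentence each. To start, set against B3LYP-D3(BJ)/def2-SVP, B3LYP-D3(BJ)/def2-TZVP//B3LYP-D3(BJ)/def2-SVP lowers the barrier, counted from the reactant at its lowest located minimum, by 3.2 kcal/mol, both in electronic energy in the gas phase. Next, set against B3LYP-D3(BJ)/def2-SVP, M06-2X/6-31G(d)//B3LYP-D3(BJ)/def2-SVP lowers the barrier, counted from the reactant at its lowest located minimum, by 3.3 kcal/mol, both in electronic energy in the gas phase. And set against B3LYP-D3(BJ)/def2-SVP, ωB97X-D/def2-SVP//B3LYP-D3(BJ)/def2-SVP raises the barrier, counted from the reactant at its lowest located minimum, by 1.3 kcal/mol, both in electronic energy in the gas phase.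

Last, the continuum solvent models, a separate question from the method. Here, going from the gas phase to the SMD (solvation model based on density) continuum model of acetonitrile at B3LYP-D3(BJ)/def2-SVP, in electronic energy, moves the barrier, counted from the reactant at its lowest located minimum, by 0.4 kcal/mol, which counts as about the same. Then, going from the gas phase to a conductor-like polarizable continuum model of toluene at B3LYP-D3(BJ)/def2-SVP, in electronic energy, moves the barrier, counted from the reactant at its lowest located minimum, by 0.6 kcal/mol, which counts as about the same. Finally, going from the gas phase to the SMD (solvation model based on density) continuum model of toluene at B3LYP-D3(BJ)/def2-SVP, in electronic energy, moves the barrier, counted from the reactant at its lowest located minimum, by 0.1 kcal/mol, which counts as about the same.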